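In `C/[N:2]=[CH:7]/[CH:1]=[C:5](/c1ccc(Br)cc1)[O:9][C:8](C)=O>>C[N:2](/[CH:7]=[CH:1]\[C:5](c1ccc(Br)cc1)=[O:9])[C:8](C)=O`, N2-C8 has to be made and O9-C8 has to be broken. The step drawn here, read from left to right, is a 1,5-shift of an acyl group from oxygen to nitrogen. The molecule on the left is an open chain: an enol acetate joined to an imine. Reading along it from O9, the atoms are C5, C1, C7 and N2. O9 is the ester oxygen that links C5 to the acetyl carbon C8. C5 bears a para-bromophenyl group, and N2, the imine nitrogen, bears a methyl group. As drawn, O9 and C7 stand on the same side of the C1-C5 double bond. The molecule on the right is an open chain too: an enaminone whose nitrogen holds an acetyl group. C8 is the carbonyl carbon of an ester on the left and of an amide on the right. N2 is the amide nitrogen on the right, and O9, with its link to C8 gone, is the ketone oxygen on C5. Along the chain, N2-C7 drops to a single bond, C7-C1 rises to a double bond, C1-C5 drops to a single bond and C5-O9 rises to a double bond. As drawn, N2 and C5 stand on the same side of the C7-C1 double bond. Neither molecule carries a formal charge. Geometries, harmonic frequencies and energies are all computed at B3LYP-D3(BJ)/def2-SVP in the gas phase; the two reaction energies told here are taken between the reactant and the product, each at its lowest located minimum, as the product side's energy less the reactant side's; in this class one molecule becomes another. This step's reaction energy: -12.7 kcal/mol in electronic energy, -11.1 kcal/mol with zero-point energy; the correction is +1.6 kcal/mol. Every vibration keeps some energy even at absolute zero, its zero-point energy; the number of molecules stays the same, so no free motion is traded for vibration: the correction comes from vibrations that have grown stiffer or softer. Leaving the class aside and counting all 14,077 computed steps in which one molecule becomes another, none larger than 26 non-hydrogen atoms, the middle one of the corrections is 0.0 kcal/mol; four in five stay between -0.9 kcal/mol and +1.8 kcal/mol; a step of an unknown class can go by its electronic reaction energy alone, give or take 1.8 kcal/mol. In this one class 156 steps are counted: median correction +0.8 kcal/mol, four fifths of them between +0.3 kcal/mol and +1.3 kcal/mol; this step lies over that range. For a further step of the class: add 0.8 kcal/mol to its electronic reaction energy to obtain the one with zero-point energy; margin 0.5 kcal/mol, that range's farthest reach from its median; both margins are on the correction between the two kinds of energy, neither on the level's own error. On this step the coarser rule adds nothing: -12.7 kcal/mol against -11.1 kcal/mol computed, 1.6 kcal/mol apart, inside the coarser rule's margin of 1.8 kcal/mol. The class's rule on this step: -12.7 kcal/mol plus 0.8 kcal/mol gives -11.9 kcal/mol, 0.8 kcal/mol from the computed -11.1 kcal/mol, outside the class's margin of 0.5 kcal/mol; here the class's rule comes nearer.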